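Look at what stands on the board: `F[C:9]([CH:8]=[CH2:4])=[CH2:1].Fc1c(F)c(F)c(C[CH:3]=[O:6])c(F)c1F>>Fc1c(F)c(F)c(C[C@H:3]2[CH2:4][CH:8]=[C:9](F)[CH2:1][O:6]2)c(F)c1F`. What sits on the reacting atoms? In the fluorinated chain a fluorine stands on C9, C8 carries a hydrogen, and C1 and C4 are bare methylene ends. In the aldehyde, C3 is the carbonyl carbon, double-bonded to O6, and one methylene links it to a pentafluorophenyl ring. As drawn, from left to right, this step is a hetero-Diels-Alder reaction of a diene with a heterodienophile. C4-C3 forms and C1-O6 forms, so a ring of six atoms closes. C3-O6, C4-C8 and C9-C1 each drop to a single bond, while C8-C9 rises to a double bond. The transition state is exo.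

What would you guess from the drawing alone? The forecaster reasoned that the ring, one methylene away from the carbonyl, should lower its acceptor level only modestly. The fluorine on C9 was thought to perturb the donor character only mildly. The forecaster judged that neither partner was a strong match for the other. It expected the carbonyl pi bond to be a poorer partner than a comparable alkene, so the barrier should sit in the range of thermal additions of simple aldehydes. For the overall energy, the forecaster argued that a carbonyl addition should release less than an all-carbon one because the carbonyl pi bond is strong. It expected the new carbon-oxygen bond to leave the product clearly downhill all the same.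

Now to the calculation: unless something else is named, barriers are counted from the separated molecules and given in electronic energy, in the gas phase, at ωB97M-V/def2-TZVP//B3LYP-D3(BJ)/def2-SVP. How high is the saddle point? The calculation finds a 30.3 kcal/mol barrier in electronic energy above the separated molecules at ωB97M-V/def2-TZVP//B3LYP-D3(BJ)/def2-SVP in the gas phase. The blind forecast of 27.0 kcal/mol for the barrier in electronic energy above the separated molecules at ωB97M-V/def2-TZVP//B3LYP-D3(BJ)/def2-SVP in the gas phase turned out 3.3 kcal/mol too low.

Now walk through the kinds of energy. With zero-point energy you meet a 32.2 kcal/mol barrier in electronic energy with zero-point energy above the separated molecules at ωB97M-V/def2-TZVP//B3LYP-D3(BJ)/def2-SVP in the gas phase. Enthalpy comes next, with a 31.4 kcal/mol barrier in enthalpy above the separated molecules at ωB97M-V/def2-TZVP//B3LYP-D3(BJ)/def2-SVP in the gas phase. The harmonic treatment of free energy brings a 45.7 kcal/mol barrier in free energy (harmonic, 1 atm) above the separated molecules at ωB97M-V/def2-TZVP//B3LYP-D3(BJ)/def2-SVP in the gas phase. Treat the low modes after Grimme and you have a 46.6 kcal/mol barrier in free energy (low modes after Grimme, 1 atm) above the separated molecules at ωB97M-V/def2-TZVP//B3LYP-D3(BJ)/def2-SVP in the gas phase. A standard state is the reference concentration of a dissolved species, the amount per volume at which its free energy is quoted. Move the harmonic figure to the molar reference and you read a 43.8 kcal/mol barrier in free energy (harmonic, 1 M) above the separated molecules at ωB97M-V/def2-TZVP//B3LYP-D3(BJ)/def2-SVP in the gas phase. The Grimme treatment on that reference shows a 44.7 kcal/mol barrier in free energy (low modes after Grimme, 1 M) above the separated molecules at ωB97M-V/def2-TZVP//B3LYP-D3(BJ)/def2-SVP in the gas phase.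

From where do you count? The complex of the two partners is a zero of its own, and from it you read a 32.7 kcal/mol barrier in electronic energy above the complex of the two partners at ωB97M-V/def2-TZVP//B3LYP-D3(BJ)/def2-SVP in the gas phase. In the Grimme free energy that zero shows a 35.9 kcal/mol barrier in free energy (low modes after Grimme, 1 atm) above the complex of the two partners at ωB97M-V/def2-TZVP//B3LYP-D3(BJ)/def2-SVP in the gas phase. How far apart do the two zeros lie? Counted from the complex of the two partners the barrier in electronic energy at B3LYP-D3(BJ)/def2-SVP in the gas phase is 4.1 kcal/mol higher than counted from the separated molecules. The depth of the complex is no sharp number here: in a double-zeta basis close partners borrow each other's basis functions, and that lowers both the complex and the transition state by a few kcal/mol against the separated molecules.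

Where does the step lead? The path shows a -23.5 kcal/mol reaction energy in electronic energy between the minima at the two ends of the path at ωB97M-V/def2-TZVP//B3LYP-D3(BJ)/def2-SVP in the gas phase. The geometry level shows a -22.4 kcal/mol reaction energy in electronic energy between the minima at the two ends of the path at B3LYP-D3(BJ)/def2-SVP in the gas phase. The step has a -27.0 kcal/mol reaction energy in electronic energy between the separate, relaxed molecules of the two sides at ωB97M-V/def2-TZVP//B3LYP-D3(BJ)/def2-SVP in the gas phase. As for the overall energy, the blind forecast of -19.0 kcal/mol for the reaction energy in electronic energy between the separate, relaxed molecules of the two sides at ωB97M-V/def2-TZVP//B3LYP-D3(BJ)/def2-SVP in the gas phase turned out 8.0 kcal/mol too high.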